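`C[SiH:5](C)[CH2:2][CH:8]=[O:1]>>C[SiH:5](C)[O:1][CH:8]=[CH2:2]`

`C[Si](C)(C)[C:8]([CH2:2][SiH:5](C)C)=[O:1]>>C[Si](C)(C)[C:8](=[CH2:2])[O:1][SiH:5](C)C`

The two reactions drawn here belong to one class: read from left to right, each is a 1,3-shift of a silyl group from carbon to oxygen.

A single group separates the two structures: C8 carries a hydrogen in the hydrogen member and a trimethylsilyl group in the trimethylsilyl member. The hydrogen member starts from an aldehyde: C8 is the carbonyl carbon, O1 the carbonyl oxygen, and the methylene C2 next to C8 bears a dimethylsilyl group through Si5. The trimethylsilyl member starts from the same chain, but its carbonyl carbon is bonded to a second silicon atom, and the molecule is an acylsilane. In both reactions the same two drawn bonds change: Si5-O1 forms and Si5-C2 breaks. In the same step C2-C8 rises to a double bond and C8-O1 drops to a single bond. The changed group stands on C8, the middle atom of the chain C2-C8-O1. It is directly bonded to that atom, which is next to both C2 and O1, the two atoms that exchange Si5. The products are silyl enol ethers with the dimethylsilyl group on O1, and each keeps on C8 the group it started with.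

A barrier means, for both members, the height above the reactant at its lowest located minimum; no lower barrier is named where the two lie within 1.0 kcal/mol; each structure is optimised at B3LYP-D3(BJ)/def2-SVP, and the harmonic frequencies are computed on it at the same level; the level B3LYP-D3(BJ)/def2-SVP and the gas phase apply to every barrier here; for the free energies every molecule counts as an ideal gas at 1 atm and 298.15 K. In electronic energy the barrier is 35.0 kcal/mol for the hydrogen member and 33.0 kcal/mol for the trimethylsilyl member; the gap is 2.0 kcal/mol, and the lower barrier is the trimethylsilyl member's. In free energy the calculation gives 35.3 kcal/mol for the hydrogen member and 33.6 kcal/mol for the trimethylsilyl member; the gap is 1.7 kcal/mol, and the lower barrier is the trimethylsilyl member's. Going from electronic energy to free energy, the barrier of the hydrogen member moves by +0.3 kcal/mol, that of the trimethylsilyl member by +0.6 kcal/mol; the gap, the trimethylsilyl member's barrier less the hydrogen member's, goes from -2.0 kcal/mol to -1.7 kcal/mol: a move of 0.3 kcal/mol. Among 196 counted pairs that 185 reactions of the class form, the sizes of the moves have these medians: 0.4 kcal/mol for a barrier, 0.5 kcal/mol for a gap; for eight of ten gaps the move is 0.9 kcal/mol or less; of the 127 pairs whose gap is called in electronic energy, the order in free energy is the same in 105, the reverse in none and too close to call in 22; this pair is among those counted. When a further pair of the class is taken up, the gap in electronic energy carries over to free energy as it is, within 0.9 kcal/mol in eight cases of ten; a barrier's own median move, 0.4 kcal/mol, does not exceed a gap's 0.5 kcal/mol; how true the harmonic treatment is lies outside these numbers. Here the gap moves by 0.3 kcal/mol, which is within the allowance of 0.9 kcal/mol; and the order stands: the lower barrier is the trimethylsilyl member's in electronic energy and in free energy.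

How often such an estimate holds was counted on some computed cases of the class; for further cases it may hold less often.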